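Read as drawn, the step is `C=[C:6](C(C)=O)[N+:2]#[C-:1]>>C=[C:6](C(C)=O)[C:1]#[N:2]`, and its reacting carbon C6 stands in a carbon-carbon double bond to a methylene end, with an acetyl group and the isocyano nitrogen N2 as its two further neighbours. A class here gathers steps in which the same bonds change; in this step a carbon-carbon bond forms and a carbon-nitrogen bond breaks; its fellow members are steps that start from one molecule, from a public data set, recomputed here. The class takes in which changing bonds share an atom and leaves out all else in a structure; in size the members go up to 10 non-hydrogen atoms. The carbonyl carbon of the acetyl group is bonded directly to C6, and the chain of the reactant `[C-:1]#[N+:2][C:6](=C)C(C)=O` reads methyl, carbonyl carbon, C6, methylene carbon. C6 carries no hydrogen. In the isocyano group N2 bears a formal positive charge and C1 a formal negative charge; the two are joined by a triple bond, and C1 is a terminal atom with no other neighbour. C1 stands two bonds from C6, attached through N2. Both changing bonds end at C6: C6-N2 breaks and C6-C1 forms, and N2 and C1 trade places on that carbon. The step is an isomerisation of one molecule, with reactant and product of the same composition. New in the product `C=[C:6]([C:1]#[N:2])C(C)=O` is the C6-C1 bond: C6 now bears a cyano group through its carbon C1, N2 is the terminal atom of that group, and neither atom carries a formal charge. Counted from the minimum at the reactant end of the path: electronic energies, gas phase, geometries from B3LYP-D3(BJ)/def2-SVP throughout. -5.5 kcal/mol: by so much this step's barrier moves from B3LYP-D3(BJ)/def2-SVP, 41.7 kcal/mol, to ωB97M-V/def2-TZVP, 36.2 kcal/mol. The class's own record, 155 steps computed alike: a median move of +0.3 kcal/mol, eight of ten from -5.1 kcal/mol to +6.3 kcal/mol: this step lies under the lower end of that span. In the median the class hardly moves, by +0.3 kcal/mol: what matters is the allowance; take the barrier at B3LYP-D3(BJ)/def2-SVP of a next step computed alike and add the median of its class; the barrier at ωB97M-V/def2-TZVP should lie within 6.0 kcal/mol of that: it held in eight of ten or more of these steps. If nothing is added, this step's barrier at B3LYP-D3(BJ)/def2-SVP is 5.5 kcal/mol off the one at ωB97M-V/def2-TZVP; the sum with the median, 42.0 kcal/mol, is 5.8 kcal/mol off, within the allowance; on this step the median added makes the miss larger, not smaller; the allowance is the longer of the span's two sides from the median, so a step beyond the end nearer the median can still lie within the allowance. The 155 steps counted include this step.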